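`Cl[C:1]([CH:6]=[CH2:2])=[CH2:7].O=C1OCC[C:5]1=[CH2:9]`

Six atoms make up the ring in which the bonds change, and going round it they read C7, C1, C6, C2, C5, C9. Four of them come from the diene `Cl[C:1]([CH:6]=[CH2:2])=[CH2:7]`, an open chain of four carbons with methylene ends at C7 and C2. Chlorine sits on C1, one of the two inner carbons; the other inner carbon, C6, carries a hydrogen. The remaining two atoms come from `O=C1OCC[C:5]1=[CH2:9]`, a five-membered ring ester with a double bond from the ring atom C5 out to C9. C5 is bonded to the carbonyl carbon of the ester on one side and to a ring methylene on the other, and it has no hydrogen. C9 is a bare methylene end.

The two molecules join at both ends of the diene, along the exo path. C2-C5 forms and C7-C9 forms in the same step. C5-C9 drops to a single bond. C2-C6 drops to a single bond. C1-C7 drops to a single bond. C6-C1 rises to a double bond.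

The product is the spiro compound `O=C1OCC[C@@:5]12[CH2:2][CH:6]=[C:1](Cl)[CH2:7][CH2:9]2`, in which a new six-membered carbon ring and the five-membered ester ring share C5. That atom now has four carbon neighbours, and one of them is still the carbonyl carbon. Chlorine stays on C1, which now carries the one double bond of the new ring, with C6 as its partner. C1 stands opposite C5 across that ring. C7 and C9 are now neighbouring methylenes, and C2 is a methylene between C5 and C6.

38 reactions that we have computed ourselves make up a card of this reaction's class: each, as drawn, a Diels-Alder reaction, each with a path that joins its two ends; all of them are computed here along the path that puts the dienophile's carbonyl, cyano or nitro group exo (away from the diene's inner carbons) and places the carbon that bears it 1,4 to the diene's substituted carbon on the new ring, and pair a 2-substituted open-chain diene with a 1,1-disubstituted alkene. Energies are electronic energies at ωB97M-V/def2-TZVP//B3LYP-D3(BJ)/def2-SVP in the gas phase; a barrier counts from the separated molecules. From 14.9 kcal/mol to 18.5 kcal/mol run the middle eight tenths of the card's barriers; the median of all is 16.8 kcal/mol. Tried on its own members, each left out in turn, the median of the others misses the calculated barrier by 1.4 kcal/mol on the mean; 82% of these estimates lie within two kcal/mol. The card's estimate for this reaction, made without it, comes to 16.6 kcal/mol. The calculation gives a barrier of 17.0 kcal/mol. That lies inside the span of the card's middle eight tenths. The estimate missed by 0.4 kcal/mol, too low; that is smaller than the card's mean error of 1.4 kcal/mol. At the saddle point, C2-C5: between 2.51 Å and 2.79 Å in eight of ten of the card's reactions, 2.62 Å by the card's estimate, 2.52 Å in the calculation; C7-C9: between 1.99 Å and 2.09 Å in eight of ten of the card's reactions, 2.03 Å by the card's estimate, 2.07 Å in the calculation. Judged by how far the bond changes have come, the transition state is early.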